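`C/[N+:4]([CH2-:10])=[CH:6]\[C:7](C)=[O:1].FC(F)(F)[C:9]#[CH:5]>>C[N:4]1[CH2:10][C:9](C(F)(F)F)=[CH:5][C@@H:6]1[C:7](C)=[O:1]`

`C/[N+:4]([CH2-:10])=[CH:6]\[C:7](C)=O.C1CC1[C:9]#[CH:5]>>C[N:4]1[CH2:10][C:9](C2CC2)=[CH:5][C@@H:6]1[C:7](C)=O`

The pair shown is made of two reactions of a single class: each time, from left to right as drawn, a 1,3-dipolar cycloaddition of an azomethine ylide to an alkyne.

The single change between the two structures is the group on C9: the trifluoromethyl member carries a trifluoromethyl group there, the cyclopropyl member a cyclopropyl group. The left-hand side of each reaction holds two molecules. One is the azomethine ylide, with a positive formal charge on N4, a negative formal charge on the methylene carbon C10, and an acetyl group on the methine carbon C6. The other is the alkyne, in which C9 is triply bonded to C5, a carbon that bears hydrogen. The right-hand side holds one molecule, built on a five-membered ring of one nitrogen and four carbons. For both reactions, that molecule has two new bonds, C6-C5 and C10-C9, and no connection between atoms is gone. C5-C9 is a triple bond on the left-hand side and a double bond on the right-hand side. The double bond at the nitrogen of the ylide is a single bond in the ring, and the formal charges on N4 and C10 are absent. The changed group sits on C9, an atom whose bonds change: on the left-hand side C9 is an alkyne carbon, and on the right-hand side it is the ring carbon bonded to C10 and double-bonded to C5.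

One definition serves both members: right-hand side less left-hand side, taken between the separate, relaxed molecules of the two sides; only the level changes; the reaction energies stay electronic and in the gas phase; lower means further towards the negative; at 1.0 kcal/mol or less apart, two reaction energies are too close to call; the same structures, those optimised at B3LYP-D3(BJ)/def2-SVP, are used at both levels. For the reaction energy at B3LYP-D3(BJ)/def2-SVP the calculation returns -78.5 kcal/mol for the trifluoromethyl member and -70.3 kcal/mol for the cyclopropyl member; the trifluoromethyl member's reaction energy is the lower of the two, by 8.2 kcal/mol. At ωB97M-V/def2-TZVP the reaction energy of the trifluoromethyl member is -82.7 kcal/mol and that of the cyclopropyl member -74.8 kcal/mol: a difference of 7.9 kcal/mol, and the trifluoromethyl member lies lower. The difference, the cyclopropyl member's reaction energy less the trifluoromethyl member's, is what a formal exchange would cost or give: the cyclopropyl member's reaction forwards together with the trifluoromethyl member's backwards. The shifts from B3LYP-D3(BJ)/def2-SVP to ωB97M-V/def2-TZVP are -4.2 kcal/mol (the trifluoromethyl member) and -4.5 kcal/mol (the cyclopropyl member); the difference reads +8.2 kcal/mol at B3LYP-D3(BJ)/def2-SVP and +7.9 kcal/mol at ωB97M-V/def2-TZVP and so changes by 0.3 kcal/mol. For 876 counted pairs from 582 reactions of the class, the median sizes are 3.6 kcal/mol for the shift of a reaction energy and 0.9 kcal/mol for the change of a difference; in eight pairs out of ten the change stays at 2.0 kcal/mol or less; a lower member can be named at B3LYP-D3(BJ)/def2-SVP in 763 pairs: at ωB97M-V/def2-TZVP the same member is lower in 737, the other in 1, and the call is too close in 25; the pairs counted for the class include this pair. Looking ahead to the next pair of this class, take the difference as it stands at B3LYP-D3(BJ)/def2-SVP and use that value at ωB97M-V/def2-TZVP: eight pairs out of ten stay within 2.0 kcal/mol; the ranking is kept in 737 of 763 ranked pairs; single reaction energies are shifted at least twice as much, 3.6 kcal/mol against 0.9 kcal/mol in the median; the counts compare one setting with the other and give no verdict on either level. Carried over unchanged, this pair's difference would be off by 0.3 kcal/mol, within the 2.0 kcal/mol allowed; and the trifluoromethyl member keeps the lower reaction energy from B3LYP-D3(BJ)/def2-SVP to ωB97M-V/def2-TZVP.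

How often such an estimate holds was counted on some computed cases of the class; for further cases it may hold less often.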